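Bonds to break in `C[C:3]1=[CH:9][CH:4]=[C:8](Br)[CH2:10][S:1](=O)(=O)[CH2:2]1>>C[C:3](/[CH:9]=[CH:4]\[C:8](Br)=[CH2:10])=[CH2:2].O=[S:1]=O`: C10-S1 and C2-S1. Bonds to make: nothing is joined that was apart. As drawn, from left to right, this step is a cheletropic loss of sulfur dioxide from a 2,7-dihydrothiepine 1,1-dioxide to a hexa-1,3,5-triene whose middle double bond is cis along the chain. The reactant `C[C:3]1=[CH:9][CH:4]=[C:8](Br)[CH2:10][S:1](=O)(=O)[CH2:2]1` is a seven-membered ring of six carbons and one sulfur. S1 carries two oxygens and sits between two methylene carbons, C2 and C10. C2 is bonded to C3, which bears the methyl group and a double bond to C9. C10 is bonded to C8, which bears the bromine and a double bond to C4. C4 and C9 each bear one hydrogen and are linked by a single bond. The sulfur and its two oxygens leave as `O=S=O`, and the six ring carbons become the open chain `[CH2:2]=[C:3](C)/[CH:9]=[CH:4]\[C:8](=[CH2:10])Br`. New in that chain: C3-C2, C10-C8 and C4-C9 each rise to a double bond, while C9-C3 and C8-C4 each drop to a single bond. C2 and C10 now stand as the two methylene ends, each bearing nothing but hydrogens and its one carbon neighbour. Gas phase, electronic energies, barriers from the reactant at its lowest located minimum; the geometries come from B3LYP-D3(BJ)/def2-SVP. From B3LYP-D3(BJ)/def2-SVP to ωB97M-V/def2-TZVP this step's barrier goes from 19.8 kcal/mol to 36.7 kcal/mol: by +16.9 kcal/mol. In its class 137 steps are computed alike, median move +16.9 kcal/mol; the middle eight tenths reach from +16.2 kcal/mol to +17.3 kcal/mol: this step lies inside that span. The barrier at ωB97M-V/def2-TZVP of a next step computed alike is estimated by its barrier at B3LYP-D3(BJ)/def2-SVP with the class's median added, give or take 0.7 kcal/mol: eight of ten or more of the counted steps lay inside. Left as they are, this step's two barriers are 16.9 kcal/mol apart; counting the median in, the sum is 36.7 kcal/mol, the distance 0.0 kcal/mol: within the allowance. This step is itself among the 137 steps counted.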